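`[CH:7]#[N+:1][CH2-:9].COC[C:4]#[CH:8]>>COC[C:4]1=[CH:8][CH2:9][N:1]=[CH:7]1`

`[CH:7]#[N+:1][CH2-:9].C[Si](C)(C)C[C:4]#[CH:8]>>C[Si](C)(C)C[C:4]1=[CH:8][CH2:9][N:1]=[CH:7]1`

Taken from left to right as drawn, each of the two reactions is a 1,3-dipolar cycloaddition of a nitrile ylide to an alkyne.

In both reactions the left-hand side holds the same nitrile ylide, a chain in which C7, N1 and C9 are linked in that order; N1 bears a formal positive charge, and C9 is a methylene end with a formal negative charge. Beside it stands a terminal alkyne, in which C8 carries one hydrogen and C4 carries the substituent. The right-hand side of each reaction is one neutral molecule containing a five-membered ring of four carbon atoms and one nitrogen atom. Two bonds form: C7-C4 and C9-C8. No bond between two atoms is lost. The C4-C8 triple bond of the left-hand side stands as a double bond in the ring, and the carbon-nitrogen triple bond of the ylide likewise stands as a double bond. The formal charges on N1 and C9 are gone. The one group changed is the substituent on C4: methoxymethyl in the methoxymethyl member, (trimethylsilyl)methyl in the (trimethylsilyl)methyl member. On each side the methylene carbon of that group is bonded directly to C4, an atom whose bonds change. The oxygen atom or silicon atom of the group lies one bond beyond that methylene carbon.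

At neither level is a structure relaxed again: reactants and products stand as optimised at B3LYP-D3(BJ)/def2-SVP; a reaction energy is, for both members, the difference between the separate, relaxed molecules of the two sides, left-hand side subtracted from right-hand side; neither the kind of energy nor the medium changes: each number is an electronic reaction energy in the gas phase; which member has the lower, that is the more negative, reaction energy is said only for differences above 1.0 kcal/mol.

At B3LYP-D3(BJ)/def2-SVP, -93.7 kcal/mol is computed as the reaction energy of the methoxymethyl member, -91.2 kcal/mol as that of the (trimethylsilyl)methyl member; the two differ by 2.5 kcal/mol, with the methoxymethyl member the lower.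

Taken at B3LYP-D3(BJ)/def2-TZVP, the reaction energy is -88.2 kcal/mol in the methoxymethyl member's case and -85.9 kcal/mol in the (trimethylsilyl)methyl member's; the methoxymethyl member's reaction energy is the lower of the two, by 2.3 kcal/mol.

Run the (trimethylsilyl)methyl member's reaction forwards and the methoxymethyl member's backwards, on paper: the energy of that exchange is the (trimethylsilyl)methyl member's reaction energy less the methoxymethyl member's.

As the level changes, the methoxymethyl member's reaction energy shifts by +5.5 kcal/mol, the (trimethylsilyl)methyl member's by +5.3 kcal/mol; the difference between the two changes by 0.2 kcal/mol, from +2.5 kcal/mol to +2.3 kcal/mol.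

The count for this class covers 330 pairs built from 305 reactions: 0.3 kcal/mol is the median size of a difference's change, 5.7 kcal/mol that of a reaction energy's shift; in eight pairs out of ten the change is 0.6 kcal/mol or less; ranking is possible at B3LYP-D3(BJ)/def2-SVP for 193 pairs: at B3LYP-D3(BJ)/def2-TZVP the ranking comes out the same in 174, opposite in none, too close to call in 19; this pair is one of the pairs counted for the class.

If a pair is a new one of this class, take the difference as it stands at B3LYP-D3(BJ)/def2-SVP and use that value at B3LYP-D3(BJ)/def2-TZVP: eight pairs out of ten stay within 0.6 kcal/mol; in 174 of the 193 ranked pairs the lower member stays the same; one reaction energy alone shifts by 5.7 kcal/mol in the median, at least double the 0.3 kcal/mol of a difference; the accuracy of either level is not what these counts test.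

In this pair the difference changes by 0.2 kcal/mol, within the rule's 0.6 kcal/mol; the ranking is the same both times: the methoxymethyl member lies lower at B3LYP-D3(BJ)/def2-SVP and at B3LYP-D3(BJ)/def2-TZVP.

How often such an estimate holds was counted on some computed cases of the class; for further cases it may hold less often.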